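In `C[C:4]1([C:6](=O)C2OCCO2)[CH:9]=[CH:7][CH:3]=[CH:1]1` the ring carbon C4 carries a methyl group and the acyl carbon C6, and C6 carries a carbonyl oxygen and a five-membered ring with two oxygen atoms. Next to C4 stands C9, a ring carbon with a single hydrogen, bonded on to C7. All that can be taken on trust is the drawing: `C[C:4]1([C:6](=O)C2OCCO2)[CH:9]=[CH:7][CH:3]=[CH:1]1>>C[C:4]1=[CH:1][CH:3]=[CH:7][C@@H:9]1[C:6](=O)C1OCCO1`. C6-C9 forms and C6-C4 breaks, while the methyl group stays on C4. In the structure on the right C4-C1 and C7-C3 are drawn double, C9-C7 and C3-C1 single. As drawn, from left to right, this step is a [1,5]-sigmatropic shift of an acyl group around a cyclopentadiene ring.

What should happen to C6? The forecaster pictured the acyl carbon sliding over one edge of the ring and bridging C4 and C9. It reasoned that no bond would break before the new one began to form, so the two bonds should change in step. The forecaster argued that the carbonyl group should accept electron density from the ring in that bridged geometry and lower the barrier. The forecaster thought that a carbon forced to rehybridise should still cost energy. The forecaster judged reactant and product to be nearly balanced, so the transition state should be central. The path should run in one stage without a plateau like an intermediate.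

Now the calculation speaks. Energies are given in electronic energy at B3LYP-D3(BJ)/def2-SVP in the gas phase and a barrier is counted from the minimum at the reactant end of the path, unless something else is named. Throughout, by bond order is meant the Wiberg bond order in the IAO basis, by charge the IAO charge.

Take C6-C9 and C6-C4 on the climb: what lengths do they have? At 24% of the stretch of the path in which the bonds change, the electronic energy at B3LYP-D3(BJ)/def2-SVP in the gas phase is 9.8 kcal/mol above the minimum at the reactant end of the path, with C6-C9 at 2.12 Å (bond order 0.14), C6-C4 at 1.61 Å (0.81).

Where does the transition state lie? The transition state is reached at 49% of the stretch of the path in which the bonds change. What do C6-C9 and C6-C4 show there? At 49% of the stretch of the path in which the bonds change, the electronic energy at B3LYP-D3(BJ)/def2-SVP in the gas phase is 18.7 kcal/mol above the minimum at the reactant end of the path, with C6-C9 at 1.85 Å (bond order 0.46), C6-C4 at 1.85 Å (0.46). The blind forecast that the transition state would be central holds: early or late is judged here by the bond orders: on average the two forming and breaking bonds have come 49% of their way at the transition state (early under 40%, late over 60%), which makes it central; the place on the way, in per cent of the stretch, is a second measure.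

How high is the saddle point? The calculation arrives at a 21.0 kcal/mol barrier in electronic energy above the minimum at the reactant end of the path at ωB97M-V/def2-TZVP//B3LYP-D3(BJ)/def2-SVP in the gas phase. Beside it stands an 18.7 kcal/mol barrier in electronic energy above the minimum at the reactant end of the path at B3LYP-D3(BJ)/def2-SVP in the gas phase. The blind forecast of 22.0 kcal/mol for the barrier in electronic energy above the minimum at the reactant end of the path at B3LYP-D3(BJ)/def2-SVP in the gas phase proved 3.3 kcal/mol too high.

Does C6-C4 give way ahead of C6-C9, or the other way round? The blind forecast that the two bonds would change together along the path holds: along the path C6-C4 and C6-C9 change together. Is there a stop anywhere between C4 and C9? The forecast that the path would run in one stage holds: the path runs in one stage.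

What is left of C6-C4 at the close of the stretch? At 100% of the stretch of the path in which the bonds change, the electronic energy at B3LYP-D3(BJ)/def2-SVP in the gas phase is 2.2 kcal/mol above the minimum at the reactant end of the path, with C6-C9 at 1.55 Å (bond order 0.90), C6-C4 at 2.28 Å (0.07). The point at 100% of that stretch is not the path's end: its energy stands 5.6 kcal/mol above the minimum at the product end of the path. The calculation gives a reaction energy that comes to -3.4 kcal/mol in electronic energy between the minima at the two ends of the path at B3LYP-D3(BJ)/def2-SVP in the gas phase.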